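`C[C@@H:9]1[CH:2]=[C:5](C(F)(F)F)[CH2:1][C:7]1=[O:8]>>C/[CH:9]=[CH:2]/[C:5](C(F)(F)F)=[CH2:1].[C-:7]#[O+:8]`

`CC(C)(C)[C:5]1=[CH:2][C@@H:9](C)[C:7](=[O:8])[CH2:1]1>>CC(C)(C)[C:5](/[CH:2]=[CH:9]/C)=[CH2:1].[C-:7]#[O+:8]`

Read from left to right, both reactions drawn here are of one class: each is a cheletropic loss of carbon monoxide from a cyclic ketone to a diene.

The trifluoromethyl member and the tert-butyl member share one skeleton: a five-membered ring that runs C7, C9, C2, C5, C1 and back to C7. C7 is the ketone carbon and carries O8. C9 is a stereocentre bearing a methyl group and one hydrogen, C2 and C5 are joined by the ring's double bond, and C1 is a methylene carbon. In both reactions two bonds break, C9-C7 and C1-C7, the two ring bonds of the ketone carbon. No new connection between atoms appears. C9-C2 rises to a double bond, C5-C1 rises to a double bond, C7-O8 rises to a triple bond, and C2-C5 drops to a single bond. The products are carbon monoxide, made of C7 and O8, and an open-chain diene, with the methyl group on C9 and a methylene end at C1. The one group that differs is the substituent on C5: a trifluoromethyl group in the trifluoromethyl member, a tert-butyl group in the tert-butyl member. C5 keeps the same neighbours throughout and is an alkene carbon at both ends of the reaction. It stands next to C1, which loses its bond to C7.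

The numbers compared are barriers at B3LYP-D3(BJ)/def2-SVP in the gas phase; a barrier means, for both members, the height above the reactant at its lowest located minimum; gaps of 1.0 kcal/mol or less are left uncalled; the geometries come from B3LYP-D3(BJ)/def2-SVP for both kinds of energy, the harmonic frequencies from the same level; the free energies are for 298.15 K, each molecule taken as an ideal gas at 1 atm. For the trifluoromethyl member the barrier in electronic energy is 51.5 kcal/mol, for the tert-butyl member it is 53.5 kcal/mol: the two lie 2.0 kcal/mol apart, and the trifluoromethyl member has the lower barrier. In free energy one finds a barrier of 46.9 kcal/mol for the trifluoromethyl member and of 50.6 kcal/mol for the tert-butyl member: the two lie 3.7 kcal/mol apart, and the trifluoromethyl member has the lower barrier. Between electronic energy and free energy the two barriers move by -4.6 kcal/mol (the trifluoromethyl member) and -2.9 kcal/mol (the tert-butyl member); the gap between the two, counted as the tert-butyl member's barrier less the trifluoromethyl member's, changes from +2.0 kcal/mol to +3.7 kcal/mol, by 1.7 kcal/mol. For the 320 pairs counted in this class, which 264 reactions make up, 3.0 kcal/mol is the median size of a barrier's move and 0.3 kcal/mol that of a gap's; eight of ten gaps move by 0.8 kcal/mol or less; counted over the 131 pairs whose gap is called in electronic energy: the same order in free energy in 111, the other order in none, too close to call in 20; the count takes in this pair too. When a further pair of the class is taken up, what the gap is in electronic energy serves as the estimate in free energy, and eight of ten stay within 0.8 kcal/mol of that; a single barrier is another matter: its median move, 3.0 kcal/mol, is at least twice the gap's, 0.3 kcal/mol; the 0.8 kcal/mol comes from the spread of the gaps' moves and says nothing of the error of the harmonic treatment. This pair's own move of the gap, 1.7 kcal/mol, lies beyond the 0.8 kcal/mol that covers eight cases of ten; the pair's order holds: the trifluoromethyl member has the lower barrier in electronic energy and in free energy.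

How often such an estimate holds was counted on some computed cases of the class; for further cases it may hold less often.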